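`O=[C:3]=[CH:8]F.COC(=O)OC[CH:6]=[O:4]>>COC(=O)OC[C@H:6]1[C@H:8](F)[C:3](=O)[O:4]1`

`CC[CH:8]=[C:3]=O.COC(=O)OC[CH:6]=[O:4]>>CC[C@@H:8]1[C:3](=O)[O:4][C@H:6]1COC(=O)OC`

Each of the two reactions drawn here, read from left to right, is a [2+2] cycloaddition of a ketene with a carbonyl compound to a beta-lactone.

The single change between the two structures is the group on C8: a fluorine atom in the fluoro member, an ethyl group in the ethyl member. In each member C8 is the terminal carbon of a ketene, bonded to one hydrogen and doubly bonded to C3, the central ketene carbon, which also carries a doubly bonded oxygen. The fluoro member and the ethyl member share the second molecule: an aldehyde with C6 as its carbonyl carbon and O4 as its carbonyl oxygen, and a methylene carbon on C6 that links it through oxygen to a methyl carbonate group. Two bonds form in each reaction: C8-C6 joins the ketene terminus to the aldehyde carbon, and C3-O4 joins the central ketene carbon to the aldehyde oxygen. C8-C3 drops to a single bond, and C6-O4 drops to a single bond. The changed group stands directly on C8, an atom of the new C8-C6 bond. Each product is a four-membered lactone ring of three carbons and one oxygen, with the ketene oxygen kept as its carbonyl oxygen. In the ring, C8 keeps the fluorine atom or the ethyl group, and C6 bears the methylene link to the carbonate.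

No lower barrier is named where the two lie within 1.0 kcal/mol; the zero of both barriers is the separated molecules; all barriers here are electronic energies in the gas phase; one set of geometries, from B3LYP-D3(BJ)/def2-SVP, serves both levels.

The fluoro member's barrier stands at 13.3 kcal/mol and the ethyl member's at 22.8 kcal/mol at M06-2X/def2-TZVP: the fluoro member has the lower barrier, by 9.5 kcal/mol.

At ωB97M-V/def2-TZVP one finds a barrier of 12.1 kcal/mol for the fluoro member and of 21.5 kcal/mol for the ethyl member; the gap is 9.4 kcal/mol, and the lower barrier is the fluoro member's.

Set against M06-2X/def2-TZVP, ωB97M-V/def2-TZVP moves the fluoro member's barrier by -1.2 kcal/mol and the ethyl member's by -1.3 kcal/mol: the gap (the ethyl member's barrier less the fluoro member's) goes from +9.5 kcal/mol to +9.4 kcal/mol and so moves by 0.1 kcal/mol.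

Among 461 counted pairs that 357 reactions of the class form, a single barrier moves by a median of 1.0 kcal/mol, the gap of a pair by a median of 0.2 kcal/mol, signs left aside; eight of ten gaps stay within 0.6 kcal/mol; 335 of the pairs have a gap that is called at M06-2X/def2-TZVP: at ωB97M-V/def2-TZVP the order is kept in 322 of these, turned round in none and too close to call in 13; this pair is one of those counted.

For a further pair of this class, what the gap is at M06-2X/def2-TZVP serves as the estimate at ωB97M-V/def2-TZVP, and eight of ten stay within 0.6 kcal/mol of that; against a gap's 0.2 kcal/mol, a barrier's own median move is 1.0 kcal/mol: twice as much or more; these numbers leave aside how near either level comes to the truth.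

Here the gap moves by 0.1 kcal/mol, which is within the allowance of 0.6 kcal/mol; the order of the two holds, with the fluoro member the lower at M06-2X/def2-TZVP as at ωB97M-V/def2-TZVP.

How often such an estimate holds was counted on some computed cases of the class; for further cases it may hold less often.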